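Faced with `[N-:9]=[N+:1]=[O:4].C[C:6](C)=[CH:5]C1OCCO1>>C[C:6]1(C)[O:4][N:1]=[N:9][C@H:5]1C1OCCO1`, the forecaster thought that the cost would lie in bending the linear nitrous oxide and in losing the pi bond of the alkene. The step drawn here, read from left to right, is a 1,3-dipolar cycloaddition of nitrous oxide to an alkene. Partner A is `[N-:9]=[N+:1]=[O:4]`, which bears N1, O4 and N9, and partner B is `C[C:6](C)=[CH:5]C1OCCO1`, which bears C5 and C6.

What do the drawn structures demand? N1 stands in the middle of the chain, bonded to both O4 and N9. C5 carries one hydrogen and the dioxolane ring, and C6 carries the two methyl groups. Two bonds form, O4-C6 and N9-C5, and the product holds a five-membered ring of C5, C6, O4, N1 and N9. In the drawing, C6-C5 drops to a single bond, and O4-N1 drops to a single bond as well.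

How hard should the step be? The forecaster judged nitrous oxide a poor dipole with a large orbital gap to the alkene. It reasoned that this gap should push the barrier up, and it expected the electron-rich alkene to trim that barrier somewhat.

Which forming bond should be the shorter one? The forecaster reasoned that the two methyl groups should make C6 the better site for partial positive charge. It thought of N9 as the more nucleophilic end of the dipole, probably mistakenly, since in nitrous oxide that end is usually taken to be the oxygen. It expected N9 to reach for C5 and to give the shorter forming bond. The oxygen end would stay long, the forecaster reasoned, at the more substituted carbon.

Where along the path should the transition state stand? The forecaster assumed that the product ring would not be strongly stabilised. It concluded that the transition state should sit midway between the two ends.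

The calculation locates a saddle point with a single imaginary frequency of 429i cm-1, and along the path the bonds change in one stage. The nitrogen side comes up now: the optimised structure has an N9-C5 distance of 2.03 Å at the transition state. The forecast of 2.15 Å for N9-C5 is 0.12 Å longer than the calculated value and counts as a hit.

On the oxygen side, the same structure has an O4-C6 distance of 2.14 Å. The forecast of 2.45 Å for O4-C6 is 0.31 Å longer than the calculated value. For scale, the product has an O4-C6 distance of 1.46 Å at the product end of the path and an N9-C5 distance of 1.47 Å.

What do the orbitals of the two molecules offer each other? Partner A comes with the HOMO of partner A at -9.4 eV at B3LYP-D3(BJ)/def2-SVP and the LUMO of partner A at -0.5 eV at B3LYP-D3(BJ)/def2-SVP. Partner B comes with the HOMO of partner B at -6.7 eV at B3LYP-D3(BJ)/def2-SVP and the LUMO of partner B at 0.1 eV at B3LYP-D3(BJ)/def2-SVP. Set against each other, the gap from the HOMO of partner B to the LUMO of partner A at B3LYP-D3(BJ)/def2-SVP, 6.2 eV, is smaller than the gap from the HOMO of partner A to the LUMO of partner B at B3LYP-D3(BJ)/def2-SVP, 9.5 eV.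

Now the energies: unless the sentence names something else, read every energy as enthalpy at ωB97M-V/def2-TZVP on geometries from B3LYP-D3(BJ)/def2-SVP in the gas phase and every barrier as measured from the complex of the two partners. What does it cost to bring the two molecules into shape? The electronic distortion energy of partner B at B3LYP-D3(BJ)/def2-SVP in the gas phase, 9.3 kcal/mol, is smaller than that of partner A, 33.1 kcal/mol. Once they are in that shape, the calculation assigns them an electronic interaction energy of -21.9 kcal/mol between the two distorted partners at the transition state at B3LYP-D3(BJ)/def2-SVP in the gas phase.

How high is the pass itself? One measure of the climb is a 20.4 kcal/mol barrier at B3LYP-D3(BJ)/def2-SVP in the gas phase, in electronic energy, above the separated molecules. The other measure is a 29.9 kcal/mol barrier at ωB97M-V/def2-TZVP//B3LYP-D3(BJ)/def2-SVP in the gas phase, in enthalpy, above the complex of the two partners. The blind forecast of 28.0 kcal/mol for the barrier in enthalpy above the complex of the two partners at ωB97M-V/def2-TZVP//B3LYP-D3(BJ)/def2-SVP in the gas phase lies 1.9 kcal/mol under the calculated value and counts as a hit. At the other end of the path stands a reaction energy of -10.1 kcal/mol at ωB97M-V/def2-TZVP//B3LYP-D3(BJ)/def2-SVP in the gas phase, in enthalpy, between the minima at the two ends of the path.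

The last question concerns the electrons at the pass, and here bond orders are Wiberg bond orders in the IAO basis and charges are IAO charges, at B3LYP-D3(BJ)/def2-SVP. The two new bonds appear as N9-C5 with a bond order of 0.42 at the transition state and O4-C6 with a bond order of 0.29. Within the old framework, the calculation has O4-N1 with a bond order of 1.39, C6-C5 with a bond order of 1.43 and N9-N1 with a bond order of 2.10. How far have the new bonds come? N9-C5 stands at 43% of its change in bond order, and O4-C6 stands at 32% of its change in bond order. Across both of them, the two forming bonds have made 38% of their change in bond order on average, with a synchronicity of 0.86 at the transition state. Charge has moved as well: partner B has given up 0.18 e of charge at the transition state, and partner A has taken up 0.18 e of charge at the transition state. The blind forecast that the transition state would be central does not hold: this is an early transition state.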